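`O=[C:6]=[CH:1]Br.COC(OC)[CH:2]=[O:9]`

Read from the structures as drawn, the reacting atoms carry two groups of note: a bromine atom on C1 and a dimethoxymethyl group on C2. C1 belongs to bromoketene, `O=[C:6]=[CH:1]Br`, where it is the end carbon of the cumulated unit and holds the bromine and one hydrogen. Its neighbour C6 is the central carbon of that unit: it is double-bonded to C1 and to the ketene oxygen, and it carries no other substituent. The second molecule is dimethoxyacetaldehyde, `COC(OC)[CH:2]=[O:9]`. Its formyl group consists of C2 and O9, with one hydrogen on C2, and the carbon next to C2 holds two methoxy groups and one hydrogen. O9 has no substituent beyond its double bond to C2.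

The overall change is written `O=[C:6]=[CH:1]Br.COC(OC)[CH:2]=[O:9]>>COC(OC)[C@H:2]1[C@H:1](Br)[C:6](=O)[O:9]1`. In it, C1-C2 forms between the end carbon of the bromoketene and the formyl carbon, and C6-O9 forms between the central carbon and the formyl oxygen. C1-C6 drops to a single bond, and C2-O9 drops to a single bond.

The product, `COC(OC)[C@H:2]1[C@H:1](Br)[C:6](=O)[O:9]1`, holds a four-membered ring. Going round it, the atoms run O9, C6, C1 and C2. C6 is now a carbonyl carbon: it keeps the oxygen that it had in the bromoketene as its carbonyl oxygen and is joined to O9. The bromine stays on C1, which stands between the carbonyl carbon and C2 and retains its hydrogen. The dimethoxymethyl group stays on C2, next to O9, with both methoxy groups intact, and the hydrogen of the former formyl group remains on C2. C1 and C2 are stereocentres in the product, and the drawn structure specifies the configuration at each.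

For this reaction's class there is a card, counted over 36 reactions that we computed ourselves; as drawn, each is a [2+2] cycloaddition of a ketene with a carbonyl compound to a beta-lactone, and each has a path that joins its two ends; all of them pair a monosubstituted ketene with an aliphatic aldehyde, and vary in the group on the ketene's end carbon and in the group that bears the formyl group. Energies are electronic energies at ωB97M-V/def2-TZVP//B3LYP-D3(BJ)/def2-SVP in the gas phase; a barrier counts from the separated molecules. The card's barriers have a median of 17.1 kcal/mol; eight of ten lie between 11.7 kcal/mol and 22.3 kcal/mol. With each member left out in turn, the median of the others misses its barrier by 3.3 kcal/mol on the mean and comes within two kcal/mol for 44% of them. Left out in its turn, this reaction is given 17.2 kcal/mol. Computed for this reaction itself, the barrier is 15.8 kcal/mol. Among the card's barriers this one lies inside the span that holds eight of ten. The estimate came out 1.4 kcal/mol too high, a miss smaller than the card's mean error of 3.3 kcal/mol. At the saddle point, for C1-C2 eight of ten of the card's reactions have 2.17 Å to 2.48 Å, the card estimates 2.31 Å, and the calculation gives 2.22 Å; for C6-O9 eight of ten of the card's reactions have 1.66 Å to 1.99 Å, the card estimates 1.87 Å, and the calculation gives 1.89 Å. As judged by how far its bonds have changed, the saddle point is early.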